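Right, the structures. I write the step down: `COC(OC)[CH2:4][CH2:1][S@+:7](C)[CH2-:5]>>C[S:7][CH3:5].COC(OC)[CH:4]=[CH2:1]`. S7 carries the formal positive charge and three carbons: a methyl group, C5 and C1. C5 is a methylene end with the formal negative charge. C1 is a methylene joined to C4. C4 holds H4 and a second hydrogen, and its remaining neighbour is a carbon with two methoxy groups. On the right side I see a sulfide and an alkene.

Now the bonds. H4 leaves C4 and lands on C5, so H4-C5 forms and H4-C4 breaks. C1-S7 breaks in the same step. C4-C1 rises to a double bond. I count one bond forming and two breaking.

As drawn, from left to right, this step is an alpha',beta elimination of a free sulfonium ylide over five centres, the ylide carbon taking the beta hydrogen, giving an alkene and a sulfide.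

I note where the structures come from. The saddle point and the minima on both sides were optimised at B3LYP-D3(BJ)/def2-SVP, and every other level is a single point on those structures. So I have open questions. How high is the saddle point above the ylide? How far does that number differ from level to level? And how far does the reaction energy differ?

One convention comes in here: barriers are counted from the reactant at its lowest located minimum; unless something else is named they are given in electronic energy, in the gas phase, at B3LYP-D3(BJ)/def2-SVP.

I take the shifts one level at a time. Going from B3LYP-D3(BJ)/def2-SVP to M06-2X/6-311+G(d,p)//B3LYP-D3(BJ)/def2-SVP, in electronic energy in the gas phase, raises the barrier, counted from the reactant at its lowest located minimum, by 4.7 kcal/mol. I keep that functional and change the basis set: going from B3LYP-D3(BJ)/def2-SVP to M06-2X/def2-TZVP//B3LYP-D3(BJ)/def2-SVP, in electronic energy in the gas phase, raises the barrier, counted from the reactant at its lowest located minimum, by 7.9 kcal/mol. Now I keep that basis set and change the functional: going from B3LYP-D3(BJ)/def2-SVP to ωB97M-V/def2-TZVP//B3LYP-D3(BJ)/def2-SVP, in electronic energy in the gas phase, raises the barrier, counted from the reactant at its lowest located minimum, by 8.8 kcal/mol.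

Next I want the barriers themselves, in that same order: keeping the structures of the saddle point and of the minima on both sides as B3LYP-D3(BJ)/def2-SVP gave them, the barrier in electronic energy above the reactant at its lowest located minimum in the gas phase is 10.9 kcal/mol at B3LYP-D3(BJ)/def2-SVP, 15.6 kcal/mol at M06-2X/6-311+G(d,p), 18.8 kcal/mol at M06-2X/def2-TZVP and 19.7 kcal/mol at ωB97M-V/def2-TZVP.

Now the other end of the path, with the sulfide and the alkene apart from each other. The geometry's own level yields a -27.3 kcal/mol reaction energy in electronic energy between the separate, relaxed molecules of the two sides at B3LYP-D3(BJ)/def2-SVP in the gas phase. The first single point brings a -29.1 kcal/mol reaction energy in electronic energy between the separate, relaxed molecules of the two sides at M06-2X/6-311+G(d,p)//B3LYP-D3(BJ)/def2-SVP in the gas phase. The second brings a -25.1 kcal/mol reaction energy in electronic energy between the separate, relaxed molecules of the two sides at M06-2X/def2-TZVP//B3LYP-D3(BJ)/def2-SVP in the gas phase. The third brings a -24.4 kcal/mol reaction energy in electronic energy between the separate, relaxed molecules of the two sides at ωB97M-V/def2-TZVP//B3LYP-D3(BJ)/def2-SVP in the gas phase.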